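I look at the groups on the reacting atoms in `O=C1CC[N+:7](=[CH2:1])[N-:5]1.C[C:9]#[C:4]c1ccccc1F>>C[C:9]1=[C:4](c2ccccc2F)[CH2:1][N:7]2CCC(=O)[N:5]21`. C1 is a methylene end, double-bonded to N7, which carries the positive charge. N5 carries the negative charge and sits next to the ring carbonyl. N5 and N7 are joined in a five-membered ring. C4 bears the ortho-fluorophenyl ring. C9 bears a methyl group. C4 and C9 share the triple bond. So C1-C4 forms and N5-C9 forms. C1-N7 drops to a single bond, and C4-C9 drops to a double bond.

The step drawn here, read from left to right, is a 1,3-dipolar cycloaddition of an azomethine imine to an alkyne.

How high should the climb be? The forecaster thought that an internal alkyne would react less readily than a terminal one. It reasoned that this dipole would still be quite reactive toward a conjugated alkyne. It judged that the ring carbonyl would stabilise the dipole without shutting it down. The forecaster reasoned that two strong new bonds would replace one alkyne pi bond and the delocalised pi system of the dipole. It expected the product double bond to stay conjugated with the aryl ring. It reasoned that an alkyne step of this type would be more exothermic than its alkene analogue.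

Now I need an energy. The level is ωB97M-V/def2-TZVP//B3LYP-D3(BJ)/def2-SVP in the gas phase, the energies are given in electronic energy and a barrier is counted from the separated molecules, unless something else is named. I write down a barrier that comes to 8.3 kcal/mol in electronic energy above the separated molecules at ωB97M-V/def2-TZVP//B3LYP-D3(BJ)/def2-SVP in the gas phase. The blind forecast of 19.0 kcal/mol for the barrier in electronic energy above the separated molecules at ωB97M-V/def2-TZVP//B3LYP-D3(BJ)/def2-SVP in the gas phase was 10.7 kcal/mol too high.

I go through the kinds of energy one at a time. Next I take a barrier that comes to 9.6 kcal/mol in electronic energy with zero-point energy above the separated molecules at ωB97M-V/def2-TZVP//B3LYP-D3(BJ)/def2-SVP in the gas phase. The enthalpy of activation is the heat content of the saddle point minus that of the starting molecules, with vibrational and thermal terms included. Here I have a barrier that comes to 9.0 kcal/mol in enthalpy above the separated molecules at ωB97M-V/def2-TZVP//B3LYP-D3(BJ)/def2-SVP in the gas phase. Then I move on to a barrier that comes to 24.2 kcal/mol in free energy (harmonic, 1 atm) above the separated molecules at ωB97M-V/def2-TZVP//B3LYP-D3(BJ)/def2-SVP in the gas phase. I change the treatment of the low modes and note a barrier that comes to 24.2 kcal/mol in free energy (low modes after Grimme, 1 atm) above the separated molecules at ωB97M-V/def2-TZVP//B3LYP-D3(BJ)/def2-SVP in the gas phase. I change the standard state and note a barrier that comes to 22.3 kcal/mol in free energy (harmonic, 1 M) above the separated molecules at ωB97M-V/def2-TZVP//B3LYP-D3(BJ)/def2-SVP in the gas phase. With both changes in place I note a barrier that comes to 22.3 kcal/mol in free energy (low modes after Grimme, 1 M) above the separated molecules at ωB97M-V/def2-TZVP//B3LYP-D3(BJ)/def2-SVP in the gas phase.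

Now the zero of the count. I move it to the minimum at the reactant end of the path. There I find a barrier that comes to 17.8 kcal/mol in electronic energy above the complex of the two partners at ωB97M-V/def2-TZVP//B3LYP-D3(BJ)/def2-SVP in the gas phase. I also write down a barrier that comes to 20.8 kcal/mol in free energy (harmonic, 1 atm) above the complex of the two partners at ωB97M-V/def2-TZVP//B3LYP-D3(BJ)/def2-SVP in the gas phase. Counted from the complex of the two partners the barrier in electronic energy at B3LYP-D3(BJ)/def2-SVP in the gas phase is 12.0 kcal/mol higher than counted from the separated molecules. Keep basis-set superposition in mind: with a double-zeta basis, partners that sit close use each other's basis functions, so the complex and the saddle point both come out a few kcal/mol too low relative to the separated molecules.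

Last, where the step leads. The path shows a -49.1 kcal/mol reaction energy in electronic energy between the minima at the two ends of the path at B3LYP-D3(BJ)/def2-SVP in the gas phase. The step ends in a -49.7 kcal/mol reaction energy in electronic energy between the minima at the two ends of the path at ωB97M-V/def2-TZVP//B3LYP-D3(BJ)/def2-SVP in the gas phase. The two sides show a -59.2 kcal/mol reaction energy in electronic energy between the separate, relaxed molecules of the two sides at ωB97M-V/def2-TZVP//B3LYP-D3(BJ)/def2-SVP in the gas phase. The blind forecast of -48.0 kcal/mol for the reaction energy in electronic energy between the separate, relaxed molecules of the two sides at ωB97M-V/def2-TZVP//B3LYP-D3(BJ)/def2-SVP in the gas phase was 11.2 kcal/mol too high.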